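`[BH3-:8][NH3+:6].C/[N:1]=[CH:9]/c1cccc(Cl)c1>>[BH2:8][NH2:6].C[NH:1][CH2:9]c1cccc(Cl)c1`

`[BH3-:8][NH3+:6].C/[CH:9]=[N:1]/C>>[BH2:8][NH2:6].C[CH2:9][NH:1]C`

As drawn, from left to right, either reaction is a transfer of two hydrogens from an amine borane to an imine.

Swap one group on C9 and one reaction becomes the other: the 3-chlorophenyl member has a 3-chlorophenyl ring there, and the methyl member has a methyl group. That group sits directly on C9, an atom that gains a bond, and C9 is bonded to N1. In the ring, the chlorine stands meta to the carbon bonded to C9. The hydrogen source in both members is the same amine borane: B8 is joined to N6, each with three hydrogens, and the drawing puts a positive charge on N6 and a negative charge on B8. The other partner is an imine, with C9-N1 drawn as a double bond, a methyl group on N1 and one hydrogen on C9. In both members H6-N1 forms, H8-C9 forms, H6-N6 breaks and B8-H8 breaks: H6 passes from N6 to N1, and H8 passes from B8 to C9. C9-N1 drops to a single bond. The products are aminoborane, with two hydrogens each on B8 and N6, and a secondary amine. Its N1 carries the former H6, a methyl group and C9, and C9 carries two hydrogens, the former H8 among them, plus the 3-chlorophenyl ring in the 3-chlorophenyl member and the methyl group in the methyl member.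

Which barrier is the lower is said only for gaps over 1.0 kcal/mol; the zero of both barriers is the separated molecules; the level B3LYP-D3(BJ)/def2-SVP and the gas phase apply to every barrier here; each structure is optimised at B3LYP-D3(BJ)/def2-SVP, and the harmonic frequencies are computed on it at the same level; the free energies are for 298.15 K, each molecule taken as an ideal gas at 1 atm; at the saddle point the two molecules move as one: of two molecules' translation and rotation only one molecule's is left, and the free energy counts that loss where the electronic energy does not.

The 3-chlorophenyl member comes to a barrier of 6.8 kcal/mol in electronic energy, the methyl member to one of 5.2 kcal/mol: the two lie 1.6 kcal/mol apart, and the methyl member has the lower barrier.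

In free energy the calculation gives 16.0 kcal/mol for the 3-chlorophenyl member and 14.9 kcal/mol for the methyl member: the methyl member has the lower barrier, by 1.1 kcal/mol.

The change from electronic energy to free energy moves the 3-chlorophenyl member's barrier by +9.2 kcal/mol and the methyl member's by +9.7 kcal/mol; the methyl member's barrier less the 3-chlorophenyl member's makes a gap of -1.6 kcal/mol before the change and of -1.1 kcal/mol after, a move of 0.5 kcal/mol.

With 77 pairs of 79 reactions of this class counted, a gap moves by 0.6 kcal/mol in the median where a barrier moves by 10.5 kcal/mol (sizes alone), and by 1.1 kcal/mol or less in eight pairs of ten; the order that is called in electronic energy, in 45 pairs, stands in free energy in 33, is turned round in none and is too close to call in 12; the count takes in this pair too.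

If a further pair of this class is in question, carry the gap over from electronic energy to free energy unchanged and allow 1.1 kcal/mol, which covers eight cases of ten; the barriers themselves move at least twice as far: 10.5 kcal/mol in the median against 0.6 kcal/mol; these numbers are on the change of the kind of energy alone, not on how true the harmonic treatment is.

Worked on this pair: a move of 0.5 kcal/mol, within the allowance of 1.1 kcal/mol; the methyl member has the lower barrier in electronic energy and in free energy alike: the order holds.

How often such an estimate holds was counted on some computed cases of the class; for further cases it may hold less often.

With the geometries unchanged, a better level, ωB97M-V/def2-TZVP, gives electronic barriers of 13.8 kcal/mol for the 3-chlorophenyl member and 12.7 kcal/mol for the methyl member.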